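The bonds to be made and broken can be read off `O=[C:7]1[CH2:2]/[C:6](=C\c2ncco2)[O:5]1>>O=[C:7]=[CH2:2].C(c1ncco1)=[C:6]=[O:5]`: C2-C6 and C7-O5 break, and C2-C7 and O5-C6 each rise to a double bond. As drawn, from left to right, this step is a [2+2] cycloreversion of a 4-alkylidene beta-lactone to two ketenes. The reactant `O=[C:7]1[CH2:2]/[C:6](=C\c2ncco2)[O:5]1` is built on a four-membered ring, which runs from C7 through C2 and C6 to O5 and closes back to C7. C7 is a carbonyl carbon: it bears an oxygen outside the ring by a double bond, and its single bond to the ring oxygen O5 makes the ring a cyclic ester. C2 is a methylene carbon between C7 and C6 and bears two hydrogens. C6 bears the ring oxygen O5 and a double bond outside the ring to a carbon with one hydrogen. That carbon carries an oxazole ring, joined through the oxazole carbon that lies between its nitrogen and its oxygen. The two breaking bonds are opposite sides of the four-membered ring, so each product takes one of the two remaining sides. In the products the four-membered ring is gone, and no new bond joins atoms that were apart. C2-C7 is now a double bond in the ketene `[CH2:2]=[C:7]=O`, where C7 bears two double bonds and C2 still has its two hydrogens. O5-C6 is now a double bond in the second ketene `[O:5]=[C:6]=Cc1ncco1`, where C6 bears two double bonds, one to O5 and one to the carbon carrying the oxazole. Barriers from the reactant at its lowest located minimum, in electronic energy, in the gas phase, on geometries optimised at B3LYP-D3(BJ)/def2-SVP. -3.3 kcal/mol: by so much this step's barrier moves from B3LYP-D3(BJ)/def2-SVP, 38.4 kcal/mol, to B3LYP-D3(BJ)/def2-TZVP, 35.1 kcal/mol. Its class, 42 steps computed alike, has a median of -4.1 kcal/mol for that change, with eight of ten from -4.5 kcal/mol to -3.4 kcal/mol: this step lies over the upper end of that span. Add the class's median to a barrier at B3LYP-D3(BJ)/def2-SVP: in eight of ten or more of these steps the sum lay within 0.7 kcal/mol of the barrier at B3LYP-D3(BJ)/def2-TZVP; on a next step of the class allow for as much. On this step itself 38.4 kcal/mol with the median added gives 34.3 kcal/mol, 0.8 kcal/mol from the 35.1 kcal/mol at B3LYP-D3(BJ)/def2-TZVP: outside that allowance; with nothing added the two barriers lie 3.3 kcal/mol apart; this step is itself among the 42 steps counted.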